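Notes to self on this double hydrogen transfer. Start with what is drawn. The two molecules are `C[N:8]=[CH2:6]` and `[H]/N=C\[CH2:4][OH:7]`. In the small imine, N8 carries a methyl group and is doubly bonded to the methylene carbon C6. In the other molecule, C4 carries the hydrogen H4 and the hydroxyl oxygen O7, which bears H7. The neighbour of C4 on the other side is the carbon of an imine group that takes no part in the bond changes. The products are `[H]/N=C\[CH:4]=[O:7]` and `C[NH:8][CH3:6]`.

Bookkeeping of the bonds. C6-H7 forms and N8-H4 forms. H7-O7 breaks and H4-C4 breaks. C4-O7 rises to a double bond, and C6-N8 drops to a single bond. Note which hydrogen goes where: the one from oxygen ends on carbon, the one from carbon ends on nitrogen. The reacting atoms make a ring of six atoms at the transition state.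

What would one say from the structures alone? The forecaster reasoned that the oxygen-hydrogen bond is the more polar of the two breaking bonds and mistook it for the weaker (it is in fact the stronger), so it expected that bond to loosen ahead of everything on the H4 side. It expected the carbon-hydrogen cleavage to be the harder part and to dominate the barrier. The forecaster pictured one saddle point with H7 moving while H4 would still sit mostly on C4, so that the path would divide into two stages. The forecaster judged the overall reaction only moderately exothermic, and it reasoned that the transition state should therefore sit near the middle. For the height, the forecaster assumed the usual cost of such transfers between neutral closed-shell partners lacking acid or metal assistance, and it thought that conjugation of the new carbonyl with the spectator imine would help somewhat.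

Now the path itself. Conventions, so I do not mix things up when I reread this: the level is B3LYP-D3(BJ)/def2-SVP in the gas phase and the energies are given in electronic energy, unless something else is named; a barrier is counted from the complex of the two partners. Also, the bond orders are of Wiberg's kind, in the IAO basis.

The thing to look at on the reactant side is where the two hydrogens stand between their old and new partners. In the calculation, 25% into the stretch of the path in which the bonds change, the electronic energy at B3LYP-D3(BJ)/def2-SVP in the gas phase stands at 27.6 kcal/mol above the complex of the two partners; C6-H7 is 1.73 Å long (bond order 0.09), N8-H4 is 1.54 Å long (0.16), H7-O7 is 0.97 Å long (0.78), H4-C4 is 1.13 Å long (0.75).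

Next question: where is the top? Along the reaction coordinate, the transition state comes at 48% of the stretch of the path in which the bonds change. On that location, the blind forecast that the transition state would be central holds: judged by how far the bond changes have come, the transition state is central.

Which of the hydrogens is moving at that place? H4-C4 is further along than H7-O7 at the transition state, and at the transition state, N8-H4 is further along than C6-H7. Over the whole course, along the path H4-C4 changes before H7-O7. As to the sequence, the blind forecast that H7-O7 would change before N8-H4 along the path does not hold: along the path H7-O7 lags behind N8-H4. The forecast that the path would run in two stages does not hold: the path has a single stage.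

How high is the top? The climb comes out as a 39.4 kcal/mol barrier in electronic energy above the complex of the two partners at B3LYP-D3(BJ)/def2-SVP in the gas phase. A single-point energy on the same geometry gives a 50.3 kcal/mol barrier in electronic energy above the complex of the two partners at ωB97M-V/def2-TZVP//B3LYP-D3(BJ)/def2-SVP in the gas phase. Concerning the height, the blind forecast of 27.0 kcal/mol for the barrier in electronic energy above the complex of the two partners at B3LYP-D3(BJ)/def2-SVP in the gas phase lies 12.4 kcal/mol under the calculated value.

Finally the product end, where the thing to check is whether both hydrogens have arrived on the amine and how long the old contacts to C4 and O7 are: 99% into the stretch of the path in which the bonds change, the electronic energy at B3LYP-D3(BJ)/def2-SVP in the gas phase stands at 9.2 kcal/mol above the complex of the two partners; C6-H7 is 1.11 Å long (bond order 0.87), N8-H4 is 1.02 Å long (0.89), H7-O7 is 1.71 Å long (0.07), H4-C4 is 2.06 Å long (0.02).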